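In `C/[N:1]=[N+:6](\C)[N-:3]c1c(F)c(F)c(F)c(F)c1F`, N1 and N6 each carry a methyl group and N3 carries a pentafluorophenyl ring, with the formal plus charge on N6 and the formal minus charge on N3. The partner `Cl[C:9]#[CH:8]` has chlorine on C9 and a lone hydrogen on C8. The whole step as drawn is `C/[N:1]=[N+:6](\C)[N-:3]c1c(F)c(F)c(F)c(F)c1F.Cl[C:9]#[CH:8]>>C[N:1]1[N:6](C)[N:3](c2c(F)c(F)c(F)c(F)c2F)[CH:8]=[C:9]1Cl`.

The step drawn here, read from left to right, is a 1,3-dipolar cycloaddition of an azimine to an alkyne.

Two bonds form, N1-C9 and N3-C8. The carbon with chlorine ends up on N1, and the carbon with hydrogen ends up on N3. A ring of five atoms closes as drawn in the product, made up of N1, N6, N3, C8 and C9. N1-N6 drops to a single bond, and C9-C8, drawn triple in the starting alkyne, is drawn double in the product.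

The saddle point and the minima on both sides were optimised at B3LYP-D3(BJ)/def2-SVP, and at that saddle point the reacting atoms form a ring of five atoms. Every other level is a single-point energy on those structures. How high is the barrier for this saddle point? What does each of the other levels make of it?

Energies are given in electronic energy at B3LYP-D3(BJ)/def2-SVP in the gas phase, unless something else is named, and a barrier is counted from the separated molecules. For the structures as optimised, the calculation finds a barrier of 9.4 kcal/mol in electronic energy above the separated molecules at B3LYP-D3(BJ)/def2-SVP in the gas phase. With the dispersion term left off, the step shows a barrier of 18.3 kcal/mol in electronic energy above the separated molecules at B3LYP/def2-SVP//B3LYP-D3(BJ)/def2-SVP in the gas phase. A change of basis set brings a barrier of 8.7 kcal/mol in electronic energy above the separated molecules at B3LYP-D3(BJ)/6-31G(d)//B3LYP-D3(BJ)/def2-SVP in the gas phase, and another brings a barrier of 15.3 kcal/mol in electronic energy above the separated molecules at B3LYP-D3(BJ)/def2-TZVP//B3LYP-D3(BJ)/def2-SVP in the gas phase. Two levels remain, with a barrier of 11.1 kcal/mol in electronic energy above the separated molecules at M06-2X/6-31G(d)//B3LYP-D3(BJ)/def2-SVP in the gas phase for the first. The second comes out with a barrier of 19.6 kcal/mol in electronic energy above the separated molecules at ωB97X-D/def2-TZVP//B3LYP-D3(BJ)/def2-SVP in the gas phase.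

Now the reaction energies, with the ring product set against the two starting molecules. Here the calculation arrives at a -59.1 kcal/mol reaction energy in electronic energy between the separate, relaxed molecules of the two sides at B3LYP-D3(BJ)/def2-SVP in the gas phase. With the dispersion term left off, the step shows a -51.1 kcal/mol reaction energy in electronic energy between the separate, relaxed molecules of the two sides at B3LYP/def2-SVP//B3LYP-D3(BJ)/def2-SVP in the gas phase. The two other basis sets bring a -60.1 kcal/mol reaction energy in electronic energy between the separate, relaxed molecules of the two sides at B3LYP-D3(BJ)/6-31G(d)//B3LYP-D3(BJ)/def2-SVP in the gas phase and a -49.9 kcal/mol reaction energy in electronic energy between the separate, relaxed molecules of the two sides at B3LYP-D3(BJ)/def2-TZVP//B3LYP-D3(BJ)/def2-SVP in the gas phase. The two remaining levels give a -63.7 kcal/mol reaction energy in electronic energy between the separate, relaxed molecules of the two sides at M06-2X/6-31G(d)//B3LYP-D3(BJ)/def2-SVP in the gas phase and a -55.7 kcal/mol reaction energy in electronic energy between the separate, relaxed molecules of the two sides at ωB97X-D/def2-TZVP//B3LYP-D3(BJ)/def2-SVP in the gas phase.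

How far does each barrier stand from the one at the level of the optimisation? Taking the levels in the same order, the dispersion term comes first. At B3LYP-D3(BJ)/def2-SVP, in electronic energy, the D3(BJ) dispersion term lowers the barrier, counted from the separated molecules, by 8.9 kcal/mol. Turning to the first change of basis set, set against B3LYP-D3(BJ)/def2-SVP, B3LYP-D3(BJ)/6-31G(d)//B3LYP-D3(BJ)/def2-SVP moves the barrier, counted from the separated molecules, by 0.7 kcal/mol, which counts as about the same, both in electronic energy in the gas phase. For the second change of basis set, the comparison runs the same way: set against B3LYP-D3(BJ)/def2-SVP, B3LYP-D3(BJ)/def2-TZVP//B3LYP-D3(BJ)/def2-SVP raises the barrier, counted from the separated molecules, by 5.9 kcal/mol, both in electronic energy in the gas phase. Next in line, set against B3LYP-D3(BJ)/def2-SVP, M06-2X/6-31G(d)//B3LYP-D3(BJ)/def2-SVP raises the barrier, counted from the separated molecules, by 1.7 kcal/mol, both in electronic energy in the gas phase. And for the remaining level, set against B3LYP-D3(BJ)/def2-SVP, ωB97X-D/def2-TZVP//B3LYP-D3(BJ)/def2-SVP raises the barrier, counted from the separated molecules, by 10.2 kcal/mol, both in electronic energy in the gas phase.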